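What changes, bond by bond, in each of these two reactions, and how do the two compare once the calculation has been carried through for both?

The first reaction is `C[CH:5](OC(O)[C:1](O)=[O:13])[OH:7]>>C[C:5](OC(O)[CH:1](O)[OH:13])=[O:7]`, and the second reaction is `[H]/N=[C:8](/[N:12]=[C:3](C)C)[O:11]C>>C[O:11][C:3](C)(C)[N:12]=[C:8]=N`.

Take the first reaction. What goes in is `C[CH:5]([OH:7])OC(O)[C:1](=[O:13])O`, a short chain with an oxygen link at its centre. On one side of that link stands C5, which carries a methyl group, the hydrogen H5 and the hydroxyl group O7-H7. On the other side stands a carbon with a hydroxyl group and a hydrogen of its own, and that carbon is joined to C1, the carbon of a carboxylic acid group, with its double bond to O13 and its hydroxyl group. Two bonds form, C1-H5 and O13-H7, and two break, C5-H5 and O7-H7. H5 passes from carbon to carbon, from C5 to C1, and H7 passes from oxygen to oxygen, from O7 to O13. In the same step C5-O7 rises to a double bond and C1-O13 drops to a single bond. The six reacting atoms, C5, O7, H7, O13, C1 and H5, form a ring at the transition state. C5 starts with four neighbours and ends with three, and C1 starts with three and ends with four. At the end C5 carries the methyl group, the link oxygen and a double bond to O7, and these make an ester group. The acid group is gone: C1 now bears the former H5 and two hydroxyl groups, one of them O13-H7. The hydrogens of the reactant sit on the methyl group, on C5, on the central carbon and on the hydroxyl oxygens.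

Each barrier is counted from the minimum at the reactant end of the path; all stand at ωB97M-V/def2-TZVP on geometries from B3LYP-D3(BJ)/def2-SVP in the gas phase. A frequency calculation at B3LYP-D3(BJ)/def2-SVP gives the zero-point and thermal terms; the temperature is 298.15 K. The first reaction's barrier in kcal/mol: electronic energy 48.3; with zero-point energy 43.0; enthalpy 42.6; free energy (harmonic, 1 atm) 44.2; free energy (low modes after Grimme, 1 M) 43.7.

In the second reaction the reactant is `[H]/N=[C:8](/[N:12]=[C:3](C)C)[O:11]C`. Its centre is C8, which carries three groups: a nitrogen with one hydrogen, joined by a double bond; the methoxy group, joined through O11; and N12, joined by a single bond. N12 in turn stands in a double bond to C3, and C3 bears two methyl groups. C3-O11 forms and C8-O11 breaks, and with these two changes the methoxy group passes from C8 to C3. Two further bonds change their order: C3-N12 drops to a single bond and C8-N12 rises to a double bond. The four atoms C3, N12, C8 and O11 form the reacting ring at the transition state. The neighbours count again: C3 starts with three and ends with four, and C8 starts with three and ends with two. At the end C3 carries its two methyl groups, the methoxy group and N12, all by single bonds. C8 bears two double bonds, one to N12 and one to the nitrogen that keeps its hydrogen, and this chain of two double bonds is new in the drawing. The hydrogens of this reactant sit on the carbon of the methoxy group, on the two methyl groups of C3 and on the end nitrogen, and each stays on its atom.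

The second reaction's barrier in kcal/mol: electronic energy 50.4; with zero-point energy 48.0; enthalpy 47.9; free energy (harmonic, 1 atm) 48.7; free energy (low modes after Grimme, 1 M) 48.4. From 1 atm to 1 M neither free-energy barrier moves: in each reaction one species becomes one saddle point. The low modes' treatment after Grimme moves the first reaction's barrier by -0.5 and the second's by -0.3 kcal/mol in the last step, apart from the standard state.

Now set the two drawings next to each other. In both, a double bond is redrawn across the reacting ring: in the first reaction from one carbon-oxygen pair to another, in the second reaction from one carbon-nitrogen pair to another. In both, one carbon gains a neighbour and another carbon gives one up. That neighbour is a hydrogen in the first reaction and the oxygen of the methoxy group in the second reaction. The reacting ring holds six atoms in the first reaction and four in the second reaction. The first reaction ends with an ester group and a carbon bearing two hydroxyl groups, and the second reaction ends with a carbon bearing a methoxy group and two methyl groups. The methyl groups of both drawings stand outside the bonds that change.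

Side by side, in the first reaction a hydrogen is among the atoms whose bonds form or break, in the second reaction none is; both start from one molecule and end as one; the two are paired because their electronic barriers lie within 5.0 kcal/mol, their heavy atoms within three, they share no molecule and are not of one class. In electronic energy the second reaction's barrier is the higher by 2.1 kcal/mol, in free energy (low modes after Grimme, 1 M) by 4.7 kcal/mol: the gap has grown by 2.6 kcal/mol. Zero-point energy gives -2.9, the step to enthalpy -0.3, the step to free energy +0.8 and the last step -0.2 kcal/mol to the first reaction's barrier less the second's; a plus raises the first reaction's barrier against the second's. Of the four steps zero-point energy moves the gap most; that step leads in 74 of every 100 pairs of this kind (a hydrogen at the changing bonds in one reaction alone; both from one molecule to one) chosen as this one is, computed alike, in which one step leads at all; what zero-point energy gives, the step to free energy takes back in part. Adding zero-point energy moves the first reaction's barrier by -5.3 and the second reaction's by -2.4 kcal/mol: the first reaction's step is the lower.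

C5-H5 is a bond that breaks, and it sits on the carbon bearing the methyl group and the hydroxyl oxygen O7. The drawings show eight bonds to hydrogen at the start of the first reaction and ten at the start of the second. The first reaction has eight modes above 2,500 cm-1 in the reactant and six at the saddle point; the second has ten and ten; in both the first count equals the number of bonds to hydrogen atoms; C5-H5 and O7-H7, the two bonds to hydrogen that break in the first reaction, stand beside two such modes that are missing at its saddle point; the second reaction has no bond to hydrogen that breaks and keeps every such mode. The modes above 2,500 cm-1 move the first reaction's barrier by -9.6 and the second's by +0.1 kcal/mol: the first reaction's part is the lower; all other modes together move the first's by +4.3 and the second's by -2.5 kcal/mol. As in 79 of 100 pairs of this kind, the reaction with a hydrogen among the atoms whose bonds form or break has the lower zero-point step; this share is counted over all pairs of the kind, and asks only which zero-point step is the lower. The modes above 2,500 cm-1 are the stretches of the bonds to hydrogen; in the first reaction the two bonds to hydrogen that break have no such stretch at the saddle point, and these stretches' zero-point energy comes off the barrier; the modes above 2,500 cm-1 put 9.7 kcal/mol between the two zero-point steps, and all other modes together close 6.8 kcal/mol of that gap again.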